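`CC(C)CC[c:3]1[n:5][n:8][n:6](C)[n:9]1`

Start with the ring: it has five atoms, C3, N5, N8, N6 and N9. Which groups sit on them? C3 carries an isopentyl chain and N6 carries a methyl group, while N5, N8 and N9 carry no substituent. Here is the step as drawn: `CC(C)CC[c:3]1[n:5][n:8][n:6](C)[n:9]1>>CC(C)CC[C:3]#[N+:9][N-:6]C.[N:5]#[N:8]`. The step drawn here, read from left to right, is a loss of dinitrogen from a 2-substituted tetrazole to a nitrile imine. Two bonds break, C3-N5 and N6-N8, and N5 leaves with N8 as dinitrogen.

What should that cost you? The forecaster reasoned that the ring would give up much of its aromatic stabilization at the saddle point. It argued that the nitrile imine would be only partly formed there. It thought the chain and the methyl group would offer little help, since neither should delocalize the developing dipole. And the reaction energy? Two effects should compete there. The forecaster reasoned that the dinitrogen triple bond would release a great deal of energy. It judged that breaking the ring into a charge-separated nitrile imine would cost more. It concluded that the products would lie above the reactant in electronic energy.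

Now turn to the calculation, and take one convention along: unless the sentence names something else, read every energy as electronic energy at ωB97M-V/def2-TZVP on geometries from B3LYP-D3(BJ)/def2-SVP in the gas phase and every barrier as measured from the reactant at its lowest located minimum. How high is the saddle point? The calculation gives a barrier that comes to 50.7 kcal/mol in electronic energy above the reactant at its lowest located minimum at ωB97M-V/def2-TZVP//B3LYP-D3(BJ)/def2-SVP in the gas phase. The blind forecast of 42.0 kcal/mol for the barrier in electronic energy above the reactant at its lowest located minimum at ωB97M-V/def2-TZVP//B3LYP-D3(BJ)/def2-SVP in the gas phase proved 8.7 kcal/mol too low.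

Now walk through the kinds of energy, starting from that bare electronic value. With zero-point energy you reach a barrier that comes to 47.0 kcal/mol in electronic energy with zero-point energy above the reactant at its lowest located minimum at ωB97M-V/def2-TZVP//B3LYP-D3(BJ)/def2-SVP in the gas phase. Enthalpy brings a barrier that comes to 47.6 kcal/mol in enthalpy above the reactant at its lowest located minimum at ωB97M-V/def2-TZVP//B3LYP-D3(BJ)/def2-SVP in the gas phase. Harmonic free energy yields a barrier that comes to 46.5 kcal/mol in free energy (harmonic, 1 atm) above the reactant at its lowest located minimum at ωB97M-V/def2-TZVP//B3LYP-D3(BJ)/def2-SVP in the gas phase. Treat the low modes after Grimme and you get a barrier that comes to 46.4 kcal/mol in free energy (low modes after Grimme, 1 atm) above the reactant at its lowest located minimum at ωB97M-V/def2-TZVP//B3LYP-D3(BJ)/def2-SVP in the gas phase. The standard state of a free energy is the reference concentration or pressure at which every species is counted. On the molar standard state, the harmonic treatment yields a barrier that comes to 46.5 kcal/mol in free energy (harmonic, 1 M) above the reactant at its lowest located minimum at ωB97M-V/def2-TZVP//B3LYP-D3(BJ)/def2-SVP in the gas phase. With the low modes after Grimme, that state carries a barrier that comes to 46.4 kcal/mol in free energy (low modes after Grimme, 1 M) above the reactant at its lowest located minimum at ωB97M-V/def2-TZVP//B3LYP-D3(BJ)/def2-SVP in the gas phase.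

From where is the climb counted? The minimum at the reactant end of the path is a starting point of its own, and there you find a barrier that comes to 50.7 kcal/mol in electronic energy above the minimum at the reactant end of the path at ωB97M-V/def2-TZVP//B3LYP-D3(BJ)/def2-SVP in the gas phase.

Where does the step lead? The path closes on a reaction energy of 26.0 kcal/mol in electronic energy between the minima at the two ends of the path at ωB97M-V/def2-TZVP//B3LYP-D3(BJ)/def2-SVP in the gas phase. The same path shows a reaction energy of 24.4 kcal/mol in electronic energy between the minima at the two ends of the path at B3LYP-D3(BJ)/def2-SVP in the gas phase. The products stand at a reaction energy of 28.1 kcal/mol in electronic energy between the separate, relaxed molecules of the two sides at ωB97M-V/def2-TZVP//B3LYP-D3(BJ)/def2-SVP in the gas phase. Concerning the balance of the whole step, the blind forecast of 12.0 kcal/mol for the reaction energy in electronic energy between the separate, relaxed molecules of the two sides at ωB97M-V/def2-TZVP//B3LYP-D3(BJ)/def2-SVP in the gas phase proved 16.1 kcal/mol too low.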